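`[N-:1]=[N+:7]=[O:8].CCC/[CH:3]=[CH:2]/C`

The ring in which the bonds change has five atoms at the saddle point, N1, N7, O8, C3 and C2, in the step `[N-:1]=[N+:7]=[O:8].CCC/[CH:3]=[CH:2]/C>>CCC[C@@H:3]1[O:8][N:7]=[N:1][C@H:2]1C`. As drawn, from left to right, this step is a 1,3-dipolar cycloaddition of nitrous oxide to an alkene. On the left stand two molecules: a linear chain of three atoms, N1, N7 and O8, and an open-chain alkene whose double bond joins C2, which carries the methyl group, to C3, which carries the propyl group. The ends of the chain meet the two carbons of that double bond. O8-C3 forms, and N1-C2 forms in the same step. C3-C2 drops to a single bond, and so does O8-N7. The drawn product `CCC[C@@H]1ON=N[C@H]1C` is a five-membered ring of one oxygen, two nitrogens and two carbons. What is the height of the barrier to this ring closure, what is the reaction energy, and how far do these numbers differ from one level to another? The saddle point and the minima on both sides were optimised at B3LYP-D3(BJ)/def2-SVP, the geometry's own level, and each further level below is a single point on those structures. Unless something else is named, an energy here is an electronic energy at B3LYP-D3(BJ)/def2-SVP in the gas phase and a barrier is counted from the separated molecules. Passage through the saddle point requires a barrier of 22.9 kcal/mol at B3LYP-D3(BJ)/def2-SVP in the gas phase, in electronic energy, above the separated molecules. For the step as a whole, the calculation arrives at a reaction energy of -9.8 kcal/mol at B3LYP-D3(BJ)/def2-SVP in the gas phase, in electronic energy, between the separate, relaxed molecules of the two sides. The next level changes the functional and keeps the basis set. What becomes of the two numbers there? On the same geometries, the calculation yields a barrier of 23.6 kcal/mol at PBE0-D3(BJ)/def2-SVP//B3LYP-D3(BJ)/def2-SVP in the gas phase, in electronic energy, above the separated molecules. The two sides of the step are then separated by a reaction energy of -14.5 kcal/mol at PBE0-D3(BJ)/def2-SVP//B3LYP-D3(BJ)/def2-SVP in the gas phase, in electronic energy, between the separate, relaxed molecules of the two sides. Going from B3LYP-D3(BJ)/def2-SVP to PBE0-D3(BJ)/def2-SVP//B3LYP-D3(BJ)/def2-SVP, in electronic energy in the gas phase, moves the barrier, counted from the separated molecules, by 0.7 kcal/mol: the two values count as about the same. The remaining level keeps that functional and changes the basis set. What do the two numbers become with this change? The saddle point now stands at a barrier of 25.7 kcal/mol at PBE0-D3(BJ)/def2-TZVP//B3LYP-D3(BJ)/def2-SVP in the gas phase, in electronic energy, above the separated molecules. The two sides of the step come out with a reaction energy of -12.8 kcal/mol at PBE0-D3(BJ)/def2-TZVP//B3LYP-D3(BJ)/def2-SVP in the gas phase, in electronic energy, between the separate, relaxed molecules of the two sides. Set against the geometry's own level, going from B3LYP-D3(BJ)/def2-SVP to PBE0-D3(BJ)/def2-TZVP//B3LYP-D3(BJ)/def2-SVP, in electronic energy in the gas phase, raises the barrier, counted from the separated molecules, by 2.8 kcal/mol.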